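Notes to self on a blind forecast and what became of it. The forecaster could see the two drawn structures, the bonds that change, and what was asked; it saw no number of any kind.

The reaction is `[H]\[N:4]=[C:1](C)/C(C)=N\[C:6](C)=[CH:5]\[CH3:3]>>CC1=N[C:6](C)([CH:5]=[CH2:3])[C:1]1(C)[NH2:4]`. What anyone can read off the drawing: the reactant `[H]\[N:4]=[C:1](C)/C(C)=N\[C:6](C)=[CH:5]\[CH3:3]` is an open chain, the product `[CH2:3]=[CH:5][C:6]1(C)N=C(C)[C:1]1(C)[NH2:4]` holds a ring of four atoms. C1-C6 forms and closes that ring. N4-H3 forms, and C3-H3 breaks. C6-C5 drops to a single bond, C3-C5 rises to a double bond, and C1-N4 drops to a single bond. The six reacting atoms H3, N4, C1, C6, C5 and C3 make up a ring at the transition state.

Now the forecast. The forecaster reasoned that the shift of electrons around the six atoms would be allowed. It reasoned that the price should come from closing a small unsaturated ring and from giving up the conjugation of the two neighbouring imine groups. The forecaster expected the approach of the methyl-bearing carbons to add to the cost. From this the forecaster concluded that the product should lie well above the reactant, and that the barrier should therefore be high. The forecaster argued that the transition state should look like the product, and it guessed a late one. For the hydrogen the forecaster pictured a transfer beyond its middle, with the bond to carbon expected to be well stretched and the bond to nitrogen expected to be rather advanced.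

Then the calculation, geometry to begin with. The saddle point shows 2.19 Å for C1-C6 and 1.29 Å for N4-H3 and 1.49 Å for C3-H3 at the transition state. A word on terms: by bond order is meant the Wiberg bond order in the IAO basis, by charge the IAO charge, at B3LYP-D3(BJ)/def2-SVP on the data set's geometries. On the hydrogen's two bonds: C3-H3 has made 60% of its change in bond order at the transition state, and N4-H3 has made 55% of its change in bond order. On the ring-closing bond: C1-C6 has made 36% of its change in bond order. Over all three: the three forming and breaking bonds have made 50% of their change in bond order on average. The calculation also gives a synchronicity of 0.86 at the transition state.

Next the energies. The convention: barriers are counted from the reactant as the data set optimised it on its own; unless something else is named they are given in electronic energy, in the gas phase, at B3LYP-D3/TZVP. The RGD1 data set gives the energies, at B3LYP-D3/TZVP; ours, on the set's geometries, are the bond orders and charges, at B3LYP-D3(BJ)/def2-SVP; the set assigned the saddle point to this reaction with a trained classifier, and it reports no path followed from it at a DFT level. The calculation gives a barrier of 52.8 kcal/mol in electronic energy at B3LYP-D3/TZVP in the gas phase (above the reactant as the data set optimised it on its own). Across the step it gives a reaction energy in electronic energy at B3LYP-D3/TZVP in the gas phase (between the molecules of the two sides, each as the data set optimised it on its own) that comes to 14.2 kcal/mol. For the way back it gives a 38.6 kcal/mol reverse barrier in electronic energy at B3LYP-D3/TZVP in the gas phase (above the product as the data set optimised it on its own).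

Verdicts, item by item. On the barrier: the blind forecast of 42.0 kcal/mol for the barrier in electronic energy at B3LYP-D3/TZVP in the gas phase (above the reactant as the data set optimised it on its own) lies 10.8 kcal/mol under the calculated value. On the position of the transition state: the blind forecast that the transition state would be late does not hold: the saddle point is central. On the bond to nitrogen: the blind forecast of 1.28 Å for N4-H3 at the transition state is 0.01 Å shorter than the calculated value and counts as a hit. On the bond to carbon: the forecast of 1.42 Å for C3-H3 is 0.07 Å shorter than the calculated value and counts as a hit.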